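`N#C[C:5]1=[C:6](C#N)[C@@H:10]2[CH2:1][CH2:3][C@H:4]1[CH:2]=[C:11]2c1ncco1>>N#C[c:5]1[c:6](C#N)[cH:10][c:11](-c2ncco2)[cH:2][cH:4]1.[CH2:1]=[CH2:3]`

`N#C[C:5]1=[C:6](C#N)[C@H:10]2[CH2:1][CH2:3][C@@H:4]1[CH:2]=[C:11]2c1ccccc1>>N#C[c:5]1[c:6](C#N)[cH:10][c:11](-c2ccccc2)[cH:2][cH:4]1.[CH2:1]=[CH2:3]`

The pair shown is made of two reactions of a single class: each time, from left to right as drawn, a retro-Diels-Alder loss of an alkene from a bicyclooctadiene to an arene.

In the oxazol-2-yl member and the phenyl member alike, the left-hand side is one bicyclic molecule and the right-hand side is two molecules, an arene and ethene. The bridgeheads of the bicycle, C10 and C4, are joined by three bridges: C6 and C5, doubly bonded to each other and each bearing a cyano group; C11 and C2, also doubly bonded to each other; and the two methylene carbons C1 and C3. Two bonds of the left-hand side are gone on the right-hand side: C10-C1 and C4-C3. No pair of atoms that is unbonded on the left-hand side is bonded on the right-hand side. C3-C1, single on the left-hand side, is the double bond of ethene on the right-hand side. C10-C6, C10-C11, C5-C4 and C4-C2, all single on the left-hand side, gain double-bond character in the six-membered arene ring. C6-C5 and C2-C11, double on the left-hand side, are ring bonds of the arene. The one group that is changed stands on C11: an oxazol-2-yl group in the oxazol-2-yl member, a phenyl group in the phenyl member. On the left-hand side, C11 is next to C10, an atom of the broken bond C10-C1, and two bonds from C4, an atom of the broken bond C4-C3. On the right-hand side, the group is on the arene, para to the cyano group on C5 and meta to the cyano group on C6.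

Which member has the lower, that is the more negative, reaction energy is said only for differences above 1.0 kcal/mol; either member's reaction energy is a difference between the separate, relaxed molecules of the two sides: right-hand side less left-hand side; neither the kind of energy nor the level changes: each number is an electronic reaction energy at B3LYP-D3(BJ)/def2-SVP; the same structures, those optimised in the gas phase, are used in both media.

Taken in the gas phase, the reaction energy is 5.1 kcal/mol in the oxazol-2-yl member's case and 4.3 kcal/mol in the phenyl member's: a difference of 0.8 kcal/mol, too close to call.

In a conductor-like polarizable continuum model of acetonitrile the reaction energy of the oxazol-2-yl member is 4.7 kcal/mol and that of the phenyl member 3.2 kcal/mol; the two differ by 1.5 kcal/mol, with the phenyl member the lower.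

The difference, the phenyl member's reaction energy less the oxazol-2-yl member's, is what a formal exchange would cost or give: the phenyl member's reaction forwards together with the oxazol-2-yl member's backwards.

Between the gas phase and the conductor-like model of acetonitrile the shifts in reaction energy are -0.4 kcal/mol for the oxazol-2-yl member, -1.1 kcal/mol for the phenyl member; the difference between the two changes by 0.7 kcal/mol, from -0.8 kcal/mol to -1.5 kcal/mol.

For 62 counted pairs from 62 reactions of the class, signs aside, the median is 1.3 kcal/mol for a reaction energy's shift and 0.2 kcal/mol for a difference's change, and 0.5 kcal/mol bounds the change in eight pairs out of ten; 26 pairs can be ranked in the gas phase, and in the conductor-like model of acetonitrile the ranking is unchanged in 22, reversed in none and lost, as too close, in 4; this pair is one of the pairs counted for the class.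

For a pair of the class that was not counted, the difference in the gas phase is kept as the estimate in the conductor-like model of acetonitrile, with 0.5 kcal/mol either way covering eight cases out of ten; the lower member stays the lower in 22 of 26 pairs that can be ranked; single reaction energies are shifted at least twice as much, 1.3 kcal/mol against 0.2 kcal/mol in the median; the accuracy of the continuum model is not what these counts test.

This pair: a change of 0.7 kcal/mol in the difference, outside the 0.5 kcal/mol that covers eight pairs in ten; no ranking can be given in the gas phase; in the conductor-like model of acetonitrile the phenyl member is the lower.

How often such an estimate holds was counted on some computed cases of the class; for further cases it may hold less often.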